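In `C[C:2](C)=[N:3]/[C:1](O)=[CH:8]\N` the reacting atoms make a chain of four: C2, N3, C1, C8. C2 carries two methyl groups and is doubly bonded to N3. C1 bears a hydroxyl group and is doubly bonded to C8. C8 holds an amino group and one hydrogen.

What has to happen to reach `C[C:2]1(C)[N:3]=[C:1](O)[CH:8]1N`? The two ends of the chain join: C2-C8 forms. In the drawn structures C2-N3 drops to a single bond, C1-N3 rises to a double bond, and C1-C8 drops to a single bond. The product as drawn is a ring of four atoms, with both methyl groups still on C2 and the amino group still on C8.

What does the saddle point look like? There the reacting atoms form a ring of four atoms. The saddle point and the minima on both sides of it were optimised at B3LYP-D3(BJ)/def2-SVP in the gas phase; every other level enters as a single point on those structures.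

How high is the climb, and how does its value differ between the levels at hand? A convention comes before any value: energies are given in electronic energy at B3LYP-D3(BJ)/def2-SVP in the gas phase, unless something else is named, and a barrier is counted from the minimum at the reactant end of the path.

At the level of the geometries, the ring closure has a barrier in electronic energy above the minimum at the reactant end of the path at B3LYP-D3(BJ)/def2-SVP in the gas phase that comes to 42.2 kcal/mol.

What remains when the dispersion term is left out? The single points then yield a barrier in electronic energy above the minimum at the reactant end of the path at B3LYP/def2-SVP//B3LYP-D3(BJ)/def2-SVP in the gas phase that comes to 42.8 kcal/mol.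

And with the other functional and basis set? Here the calculation finds a barrier in electronic energy above the minimum at the reactant end of the path at ωB97M-V/def2-TZVP//B3LYP-D3(BJ)/def2-SVP in the gas phase that comes to 42.0 kcal/mol.

Where does the product end of the path lie? The level of the geometries gives a 1.8 kcal/mol reaction energy in electronic energy between the minima at the two ends of the path at B3LYP-D3(BJ)/def2-SVP in the gas phase. With the dispersion term left out comes a 1.8 kcal/mol reaction energy in electronic energy between the minima at the two ends of the path at B3LYP/def2-SVP//B3LYP-D3(BJ)/def2-SVP in the gas phase. The third level has a -4.7 kcal/mol reaction energy in electronic energy between the minima at the two ends of the path at ωB97M-V/def2-TZVP//B3LYP-D3(BJ)/def2-SVP in the gas phase.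

Now the shifts of the barrier. As for the dispersion term, at B3LYP-D3(BJ)/def2-SVP, in electronic energy, the D3(BJ) dispersion term moves the barrier, counted from the minimum at the reactant end of the path, by 0.6 kcal/mol, which counts as about the same.

As for the third level, in electronic energy in the gas phase, the change from B3LYP-D3(BJ)/def2-SVP to ωB97M-V/def2-TZVP//B3LYP-D3(BJ)/def2-SVP moves the barrier, counted from the minimum at the reactant end of the path, by 0.2 kcal/mol, which counts as about the same.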